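What can be read off the drawings before any energy is asked for? In `c1ccc([CH:1]=[N+:2]=[N-:5])cc1` the carbon C1 carries a phenyl ring and one hydrogen and is joined to N2, with N5 at the end of the chain. In `COC[CH:9]=[CH2:7]` the carbon C9 bears a methoxymethyl group, and C7 is a plain methylene end. In the product `COC[C@@H:9]1[C@H:1](c2ccccc2)[N:2]=[N:5][CH2:7]1` C1-C9 is a new bond and N5-C7 is a new bond, so a ring closes. C9-C7 and C1-N2 each drop to a single bond.

How high should the climb be? The forecaster reasoned that the ether oxygen is too remote to conjugate with the alkene, so that the alkene would get no help of the kind an ester or cyano group brings. It reasoned that the phenyl group stabilises the dipole and should make it less reactive than the parent diazo compound. For the reaction energy the forecaster argued that two pi bonds are traded for two sigma bonds, which should release much energy. It expected the lost conjugation with the phenyl ring to take a little of that back.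

Before a number can mean anything its convention has to be known: what follows is electronic energy at ωB97M-V/def2-TZVP on geometries from B3LYP-D3(BJ)/def2-SVP in the gas phase wherever nothing else is named, with each barrier counted from the separated molecules. For the saddle point with its ring of five reacting atoms the calculation finds a barrier in electronic energy above the separated molecules at ωB97M-V/def2-TZVP//B3LYP-D3(BJ)/def2-SVP in the gas phase that comes to 16.2 kcal/mol. On the height of the climb, the blind forecast of 18.0 kcal/mol for the barrier in electronic energy above the separated molecules at ωB97M-V/def2-TZVP//B3LYP-D3(BJ)/def2-SVP in the gas phase was 1.8 kcal/mol too high, which counts as a hit. The product side comes next, with a reaction energy in electronic energy between the separate, relaxed molecules of the two sides at ωB97M-V/def2-TZVP//B3LYP-D3(BJ)/def2-SVP in the gas phase that comes to -38.0 kcal/mol. The blind forecast of -31.0 kcal/mol for the reaction energy in electronic energy between the separate, relaxed molecules of the two sides at ωB97M-V/def2-TZVP//B3LYP-D3(BJ)/def2-SVP in the gas phase was 7.0 kcal/mol too high.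

From where else can one count? The two partners form a complex, and from it the same saddle point shows a barrier in electronic energy above the complex of the two partners at ωB97M-V/def2-TZVP//B3LYP-D3(BJ)/def2-SVP in the gas phase that comes to 20.7 kcal/mol. What does the geometry's own level say on the two zeros? There, counted from the complex of the two partners the barrier in electronic energy at B3LYP-D3(BJ)/def2-SVP in the gas phase is 5.5 kcal/mol higher than counted from the separated molecules. Keep basis-set superposition in mind: with a double-zeta basis, partners that sit close use each other's basis functions, so the complex and the saddle point both come out a few kcal/mol too low relative to the separated molecules.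

What do other levels give on the same geometries? Side by side, on the geometries optimised at B3LYP-D3(BJ)/def2-SVP, the saddle point's and those of the minima on both sides, the barrier in electronic energy above the separated molecules in the gas phase comes to 12.3 kcal/mol at B3LYP-D3(BJ)/def2-SVP, 14.8 kcal/mol at B3LYP-D3(BJ)/def2-TZVP, 13.6 kcal/mol at PBE0-D3(BJ)/def2-TZVP, 17.7 kcal/mol at ωB97X-D/def2-TZVP and 16.2 kcal/mol at ωB97M-V/def2-TZVP. Against the geometry's own level, going from B3LYP-D3(BJ)/def2-SVP to B3LYP-D3(BJ)/def2-TZVP//B3LYP-D3(BJ)/def2-SVP, in electronic energy in the gas phase, raises the barrier, counted from the separated molecules, by 2.4 kcal/mol. With another functional, going from B3LYP-D3(BJ)/def2-SVP to PBE0-D3(BJ)/def2-TZVP//B3LYP-D3(BJ)/def2-SVP, in electronic energy in the gas phase, raises the barrier, counted from the separated molecules, by 1.3 kcal/mol. And finally, going from B3LYP-D3(BJ)/def2-SVP to ωB97X-D/def2-TZVP//B3LYP-D3(BJ)/def2-SVP, in electronic energy in the gas phase, raises the barrier, counted from the separated molecules, by 5.4 kcal/mol.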